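Pair to keep for later: `C[C:5](=[O:8])[N:7](C)[Si:9](C)(C)c1ccoc1>>C/[C:5]([O:8][Si:9](C)(C)c1ccoc1)=[N:7]\C` and `CCC[Si:9](C)(C)[N:7](C)[C:5](C)=[O:8]>>CCC[Si:9](C)(C)[O:8]/[C:5](C)=[N:7]/C`.

One class holds both reactions shown: taken from left to right as drawn, either one is a 1,3-shift of a silyl group from nitrogen to oxygen.

One change separates the two structures: the group on Si9 is a 3-furyl ring in the 3-furyl member and a propyl chain in the propyl member. In both members, the left-hand side is an amide: carbonyl carbon C5 carries O8, and nitrogen N7 carries the silyl group built around Si9. The right-hand side is an isomer of that amide, with the silyl group on O8. The new bond on the right-hand side is Si9-O8, and the Si9-N7 bond is gone. N7-C5 rises to a double bond, and C5-O8 drops to a single bond. On each side, the changed group is bonded straight to Si9, an atom whose bonds change. It stands two bonds from N7 on the left-hand side and two bonds from O8 on the right-hand side. The 3-furyl group joins Si9 through a carbon of its five-membered ring, and the oxygen atom of that ring has no bond that changes. The propyl group joins Si9 through the end carbon of its three-carbon chain.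

The structures of reactants and products were optimised once, at B3LYP-D3(BJ)/def2-SVP, and their harmonic frequencies come from that level too; neither the level nor the medium changes: each number is a reaction energy at B3LYP-D3(BJ)/def2-SVP in the gas phase; which member has the lower, that is the more negative, reaction energy is said only for differences above 1.0 kcal/mol; right-hand side less left-hand side, taken between the reactant and the product, each at its lowest located minimum: that is either member's reaction energy; in the free energies the temperature is 298.15 K and each molecule is an ideal gas at 1 atm.

The 3-furyl member has a reaction energy of 4.6 kcal/mol in electronic energy, the propyl member one of 4.8 kcal/mol; with a difference of 0.2 kcal/mol no lower member is named.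

In free energy the 3-furyl member shows a reaction energy of 3.3 kcal/mol, the propyl member one of 1.9 kcal/mol; the propyl member's reaction energy is the lower of the two, by 1.4 kcal/mol.

The propyl member's reaction energy less the 3-furyl member's equals the energy of an exchange on paper, in which the propyl member's reaction runs forwards and the 3-furyl member's backwards.

Between electronic energy and free energy the shifts in reaction energy are -1.3 kcal/mol for the 3-furyl member, -2.9 kcal/mol for the propyl member; the difference reads +0.2 kcal/mol in electronic energy and -1.4 kcal/mol in free energy and so changes by 1.6 kcal/mol.

In this class, where 216 pairs of 160 reactions are counted, signs aside, the median is 0.9 kcal/mol for a reaction energy's shift and 0.5 kcal/mol for a difference's change, and 1.0 kcal/mol bounds the change in eight pairs out of ten; ranking is possible in electronic energy for 95 pairs: in free energy the ranking comes out the same in 66, opposite in none, too close to call in 29; the pairs counted for the class include this pair.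

In the case of one more pair from this class, no correction is applied: the difference in electronic energy is taken over in free energy, and eight times out of ten that misses by 1.0 kcal/mol or less; the ranking is kept in 66 of 95 ranked pairs; for a single reaction energy the median shift is 0.9 kcal/mol: above a difference's 0.5 kcal/mol, yet under twice that; the 1.0 kcal/mol reflects how the differences scatter, not how accurate the harmonic treatment is.

The rule, applied to this pair, misses by 1.6 kcal/mol, outside the 1.0 kcal/mol allowed; in electronic energy no lower member can be named, while in free energy the propyl member lies lower.

How often such an estimate holds was counted on some computed cases of the class; for further cases it may hold less often.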